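I begin with the drawing and read it atom by atom: `Cc1cccc[n:1]1.C/C=C/[CH2:5][Br:2]>>C/C=C/[CH2:5][n+:1]1ccccc1C.[Br-:2]`. The ring of `Cc1cccc[n:1]1` has six atoms. N1 sits in that ring, and a methyl group stands on the ring carbon next to it. In `C/C=C/[CH2:5][Br:2]` the reacting carbon is C5, a methylene carbon. It bears Br2 on one side and a carbon of the double bond on the other. A methyl group stands on the second carbon of that double bond. Both reactants are neutral. On the right I see a cation with its positive charge on N1, and a bromide anion. So N1-C5 forms and C5-Br2 breaks. I commit to that reading. The step drawn here, read from left to right, is a Menshutkin-type alkylation of an azine at nitrogen by an alkyl halide.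

What could someone foresee from the structures alone? I follow the forecaster's line of thought. The forecaster reasoned that C5 is primary and allylic. It thought the neighbouring double bond would help the transition state. The forecaster expected bromide to be a good leaving group. It judged that the methyl beside N1 would give the nitrogen a small electronic gain. It reasoned that the same methyl would also stand in the way of C5. The forecaster concluded that this cost should outweigh the gain. It expected the activated carbon C5 to offset part of that cost. The forecaster thought the polar medium would lower the barrier as charge separated. It expected the step to release energy, with the separated ions well solvated. It thought the methyl would trim that release slightly in the product cation.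

Time for numbers. Unless something else is named, an energy here is an electronic energy at ωB97M-V/def2-TZVP on geometries from B3LYP-D3(BJ)/ma-def2-SVP (with p functions on hydrogen) in a conductor-like polarizable continuum model of acetonitrile, and a barrier is counted from the complex of the two partners; the geometries were optimised in that medium too. I pin down the bare height before anything else: the calculation gives a barrier of 13.9 kcal/mol in electronic energy above the complex of the two partners at ωB97M-V/def2-TZVP//B3LYP-D3(BJ)/ma-def2-SVP (with p functions on hydrogen) in a conductor-like polarizable continuum model of acetonitrile. For the barrier, the blind forecast of 20.5 kcal/mol for the barrier in electronic energy above the complex of the two partners at ωB97M-V/def2-TZVP//B3LYP-D3(BJ)/ma-def2-SVP (with p functions on hydrogen) in a conductor-like polarizable continuum model of acetonitrile lies 6.6 kcal/mol over the calculated value.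

Now I walk through the kinds of energy on this one saddle point, one at a time. Zero-point energy comes in next. With it I write down a barrier of 13.9 kcal/mol in electronic energy with zero-point energy above the complex of the two partners at ωB97M-V/def2-TZVP//B3LYP-D3(BJ)/ma-def2-SVP (with p functions on hydrogen) in a conductor-like polarizable continuum model of acetonitrile. Thermal terms are the next step. For the enthalpy I note a barrier of 13.3 kcal/mol in enthalpy above the complex of the two partners at ωB97M-V/def2-TZVP//B3LYP-D3(BJ)/ma-def2-SVP (with p functions on hydrogen) in a conductor-like polarizable continuum model of acetonitrile.

The next quantity is the one that a rate expression takes, the height of the saddle point with all thermal terms counted. I start with the harmonic treatment and note a barrier of 16.9 kcal/mol in free energy (harmonic, 1 atm) above the complex of the two partners at ωB97M-V/def2-TZVP//B3LYP-D3(BJ)/ma-def2-SVP (with p functions on hydrogen) in a conductor-like polarizable continuum model of acetonitrile. Now the low modes. Treated after Grimme, the saddle point has a barrier of 15.1 kcal/mol in free energy (low modes after Grimme, 1 atm) above the complex of the two partners at ωB97M-V/def2-TZVP//B3LYP-D3(BJ)/ma-def2-SVP (with p functions on hydrogen) in a conductor-like polarizable continuum model of acetonitrile. The standard state is the last thing to change. In the harmonic treatment I record a barrier of 16.9 kcal/mol in free energy (harmonic, 1 M) above the complex of the two partners at ωB97M-V/def2-TZVP//B3LYP-D3(BJ)/ma-def2-SVP (with p functions on hydrogen) in a conductor-like polarizable continuum model of acetonitrile. With the low modes after Grimme, I keep a barrier of 15.1 kcal/mol in free energy (low modes after Grimme, 1 M) above the complex of the two partners at ωB97M-V/def2-TZVP//B3LYP-D3(BJ)/ma-def2-SVP (with p functions on hydrogen) in a conductor-like polarizable continuum model of acetonitrile.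

Next I hold the geometries fixed and change the electronic method. On the geometries optimised at B3LYP-D3(BJ)/ma-def2-SVP (with p functions on hydrogen), the saddle point's and those of the minima on both sides, the barrier in electronic energy above the complex of the two partners in a conductor-like polarizable continuum model of acetonitrile comes to 6.7 kcal/mol at B3LYP-D3(BJ)/ma-def2-SVP (with p functions on hydrogen), 13.9 kcal/mol at M06-2X/def2-TZVP, 13.4 kcal/mol at ωB97X-D/def2-TZVP and 13.9 kcal/mol at ωB97M-V/def2-TZVP.

The medium comes last among the barrier questions. Going from the gas phase to a conductor-like polarizable continuum model of dichloromethane at B3LYP-D3(BJ)/ma-def2-SVP (with p functions on hydrogen), both on the geometries optimised in a conductor-like polarizable continuum model of acetonitrile, in electronic energy, lowers the barrier, counted from the complex of the two partners, by 7.3 kcal/mol. For the medium of the geometry itself, going from the gas phase to a conductor-like polarizable continuum model of acetonitrile at B3LYP-D3(BJ)/ma-def2-SVP (with p functions on hydrogen), both on the geometries optimised in a conductor-like polarizable continuum model of acetonitrile, in electronic energy, lowers the barrier, counted from the complex of the two partners, by 8.4 kcal/mol. One medium remains: going from the gas phase to a conductor-like polarizable continuum model of water at B3LYP-D3(BJ)/ma-def2-SVP (with p functions on hydrogen), both on the geometries optimised in a conductor-like polarizable continuum model of acetonitrile, in electronic energy, lowers the barrier, counted from the complex of the two partners, by 8.6 kcal/mol.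

I follow the step to its end. The minima carry a reaction energy in electronic energy between the minima at the two ends of the path at B3LYP-D3(BJ)/ma-def2-SVP (with p functions on hydrogen) in a conductor-like polarizable continuum model of acetonitrile that comes to -24.7 kcal/mol. The step has a reaction energy in electronic energy between the minima at the two ends of the path at ωB97M-V/def2-TZVP//B3LYP-D3(BJ)/ma-def2-SVP (with p functions on hydrogen) in a conductor-like polarizable continuum model of acetonitrile that comes to -21.8 kcal/mol. The blind forecast of -6.0 kcal/mol for the reaction energy in electronic energy between the minima at the two ends of the path at ωB97M-V/def2-TZVP//B3LYP-D3(BJ)/ma-def2-SVP (with p functions on hydrogen) in a conductor-like polarizable continuum model of acetonitrile lies 15.8 kcal/mol over the calculated value.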